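`C[N+:6](C)([O-:4])[CH2:3]/[CH:8]=[CH:2]/c1cccc(Cl)c1`

Start with the two bonds to be made and broken, C2-O4 and C3-N6, and find their labels on this drawing: `C[N+:6](C)([O-:4])[CH2:3]/[CH:8]=[CH:2]/c1cccc(Cl)c1>>C[N:6](C)[O:4][C@H:2](c1cccc(Cl)c1)[CH:8]=[CH2:3]`. As drawn, from left to right, this step is a [2,3]-Meisenheimer rearrangement of an allylic amine oxide. What is the reactant? An amine oxide: N6 carries two methyl groups, the methylene carbon C3 and O4, with a formal plus charge on N6 and a formal minus charge on O4. From C3 the chain runs to C8, and C8 is joined to C2 by a double bond drawn trans. C2 holds one hydrogen and a phenyl ring with chlorine meta to the chain. Now you can read off the changes. C2-O4 forms, and C3-N6 breaks. C8-C3 rises to a double bond, and C2-C8 drops to a single bond. What do you get? A neutral molecule in which O4 bridges N6 and C2, with both formal charges gone. C2 is now a stereocentre bearing O4, the aryl ring, C8 and a hydrogen, drawn as one enantiomer, and C3 is the terminal methylene of a vinyl group on C2. All barriers rest on electronic energies from B3LYP-D3(BJ)/def2-SVP; a solvent model enters by single points alone, on the geometries optimised in the gas phase; as its zero a barrier has the reactant at its lowest located minimum. The barrier of this step is 9.3 kcal/mol in the gas phase, 13.9 kcal/mol in a conductor-like polarizable continuum model of acetonitrile: the change of medium shifts the barrier by +4.6 kcal/mol. Across the 45 steps counted in this class, a median shift of +4.3 kcal/mol is found, and a span of +2.0 kcal/mol to +5.6 kcal/mol for eight of ten; this step is one of the counted; it lies within that span. Where a further step of this class comes in, the class's rule gives that step's barrier in the conductor-like model of acetonitrile as the one in the gas phase plus 4.3 kcal/mol; the margin that goes with the estimate is 2.3 kcal/mol, the span's greatest distance from the median; the margin takes up the spread of the shift: how near a continuum model comes to a real solvent is another matter; with 2.3 kcal/mol of margin on 4.3 kcal/mol, eight cases of ten share the sign of the shift, while its size runs from +2.0 kcal/mol to +5.6 kcal/mol. For the step at hand, 9.3 kcal/mol plus 4.3 kcal/mol gives 13.6 kcal/mol, while the conductor-like model of acetonitrile gives 13.9 kcal/mol, so that 0.3 kcal/mol lies between the two, inside the margin; without the 4.3 kcal/mol of the rule the gap is 4.6 kcal/mol. This step's gas-phase barrier is better taken from ωB97M-V/def2-TZVP, which on the same geometries gives 20.3 kcal/mol.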